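`Br[c:6]1[n:8][n:5][cH:3][n:2][n:10]1.C[C:4]#[CH:9]>>C[C:4]1=[CH:9][C@H:3]2[N:5]=[N:8][C@:6]1(Br)[N:10]=[N:2]2`

`CCC[c:6]1[n:8][n:5][cH:3][n:2][n:10]1.C[C:4]#[CH:9]>>CCC[C@:6]12[N:8]=[N:5][C@H:3]([N:2]=[N:10]1)[CH:9]=[C:4]2C`

As drawn, from left to right, either reaction is a Diels-Alder reaction of an azine with an alkyne.

Both the bromo member and the propyl member take propyne as the alkyne, with its methyl group on C4 and its hydrogen on C9. Both take as the azine a six-membered ring of four nitrogen atoms and two carbon atoms, running C6, N8, N5, C3, N2, N10, and in each azine C3 bears a hydrogen. Two bonds form in each reaction, C6-C4 and C3-C9, and no bond breaks as drawn. In the ring, C6-N8, C6-N10, N5-C3 and N2-C3 each drop to a single bond, while N8-N5 and N10-N2 each rise to a double bond. C4-C9 drops to a double bond. The one group that is changed stands on C6: a bromine atom in the bromo member, a propyl chain in the propyl member. C6 is an atom that gains a bond, so the changed group sits directly on a reacting atom. Each product is bicyclic: C3 and C6 are bridgeheads, joined by three two-atom bridges, namely N5-N8, N2-N10 and C9-C4. In each product C6 still carries the changed group, and C4 its methyl group.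

Electronic energy and the level B3LYP-D3(BJ)/def2-SVP apply to every barrier here; gaps of 1.0 kcal/mol or less are left uncalled; the two barriers have the same kind of zero: the separated molecules; no structure is optimised anew in the solvent model: the geometries are the gas-phase ones. The barriers in the gas phase are 13.3 kcal/mol for the bromo member and 14.8 kcal/mol for the propyl member: the two lie 1.5 kcal/mol apart, and the bromo member has the lower barrier. In a conductor-like polarizable continuum model of toluene, the bromo member has a barrier of 13.4 kcal/mol and the propyl member one of 14.7 kcal/mol; the bromo member's is the lower by 1.3 kcal/mol. The barriers move by +0.1 kcal/mol for the bromo member and by -0.1 kcal/mol for the propyl member between the gas phase and the conductor-like model of toluene; with its sign, as the propyl member's barrier less the bromo member's, the gap reads +1.5 kcal/mol and then +1.3 kcal/mol: a move of 0.2 kcal/mol. Across 50 counted pairs of 50 reactions in this class, the median size of a barrier's move is 0.3 kcal/mol, that of a gap's move 0.3 kcal/mol; 0.6 kcal/mol or less is the move of eight gaps in ten; among the 22 pairs with a called gap in the gas phase the order is the same in the conductor-like model of toluene for 16, the other way round for none and too close to call for 6; the count takes in this pair too. Should a further pair of this class come up, the gap in the conductor-like model of toluene is usually found within 0.6 kcal/mol of the gap in the gas phase; the barriers themselves move no further in this class: 0.3 kcal/mol in the median against 0.3 kcal/mol; these numbers leave aside how near the continuum model comes to the truth. Here the gap moves by 0.2 kcal/mol, which is within the allowance of 0.6 kcal/mol; and the order stands: the lower barrier is the bromo member's in the gas phase and in the conductor-like model of toluene.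

How often such an estimate holds was counted on some computed cases of the class; for further cases it may hold less often.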